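Read as drawn, the step `C/[N:8]=[C:9](\C)[C:5](C)(N)[OH:4]>>C[N:8]1[C:9](C)([OH:4])[C:5]1(C)N` starts from an imine whose carbon C9 carries a methyl group and whose nitrogen N8 carries another, while next to C9 stands C5, which bears a methyl group, an amino group and the hydroxyl oxygen O4. In this step, as in every member of its class, a carbon-nitrogen bond forms, a carbon-oxygen bond forms, a carbon-oxygen bond breaks and a carbon-nitrogen double bond becomes a single bond; the members are steps that start from one molecule, all from a public data set and recomputed here. In the steps of one class the same bonds change and the same ones share an atom; the members have at most 9 non-hydrogen atoms. The reactant `C/[N:8]=[C:9](\C)[C:5](C)(N)[OH:4]` is an open-chain molecule whose one multiple bond is C9-N8. C5 is a saturated carbon and C9 an unsaturated one, and neither carries a hydrogen. The hydroxyl group and the imine nitrogen therefore stand on neighbouring carbons, O4 on C5 and N8 on C9, and the step moves O4 to C9 and leaves N8 bridging these two carbons. C5-O4 breaks, and C9-O4 forms as a new bond. C5-N8 forms, and C9-N8 drops to a single bond. At the saddle point the reacting atoms C5, O4, C9 and N8 make up a ring of four atoms, and each of the four changing bonds is one of its sides. The product `C[N:8]1[C:5](C)(N)[C:9]1(C)[OH:4]` has a new three-membered ring of N8, C5 and C9, in which C9 now bears the hydroxyl group beside its methyl group. The geometries come from B3LYP-D3(BJ)/def2-SVP; the barriers, electronic energies in the gas phase, count from the minimum at the reactant end of the path. +1.9 kcal/mol: by so much this step's barrier moves from B3LYP-D3(BJ)/def2-SVP, 50.4 kcal/mol, to ωB97M-V/def2-TZVP, 52.3 kcal/mol. For that change the class's median is +0.9 kcal/mol over 74 steps computed alike; eight of ten lie between -3.3 kcal/mol and +3.1 kcal/mol; this step lies inside that span. A median move of +0.9 kcal/mol is less than the scatter around it: the allowance counts for more than the median; for a next step of this class computed alike, add the class's median to its barrier at B3LYP-D3(BJ)/def2-SVP and allow 4.2 kcal/mol either way for the barrier at ωB97M-V/def2-TZVP: eight of ten or more of the counted steps lay inside. If nothing is added, this step's barrier at B3LYP-D3(BJ)/def2-SVP is 1.9 kcal/mol off the one at ωB97M-V/def2-TZVP; once the median is added the distance is 1.0 kcal/mol (the sum: 51.3 kcal/mol): within the allowance. This step belongs to the 74 steps counted.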